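In `C[S@@:7](=[O:6])[S:9][CH2:3]c1cccc(F)c1>>C[S:7][OH:6].Fc1cccc([CH:3]=[S:9])c1` the bond to be made is H3-O6, and the bonds to be broken are H3-C3 and S9-S7. As drawn, from left to right, this step is a syn elimination of a thiosulfinate over five centres, giving a thiocarbonyl compound and a sulfenic acid. The left side is a single molecule, the thiosulfinate `C[S@@:7](=[O:6])[S:9][CH2:3]c1cccc(F)c1`, in which a sulfur-sulfur link joins S7 to S9. S7 is the stereocentre of this molecule; it bears a methyl group and O6, drawn as a doubly bonded oxygen, besides S9. S9 is a divalent sulfur that connects S7 to C3. C3 is a benzylic carbon with two hydrogens, of which H3 is one, and its phenyl ring bears a fluorine meta to C3. The right side holds two molecules. In the sulfenic acid `C[S:7][OH:6]`, S7-O6 drops to a single bond, and O6 carries the former H3 as a hydroxyl hydrogen. S7 is two-coordinate in this molecule and is no longer a stereocentre. In the thiocarbonyl compound `Fc1cccc([CH:3]=[S:9])c1`, C3-S9 rises to a double bond, and C3 is the carbon of that group. The reacting atoms H3, C3, S9, S7 and O6 form a ring of five atoms at the transition state. The class is one in which one molecule becomes two; energies, geometries and harmonic frequencies alike come from B3LYP-D3(BJ)/def2-SVP, gas phase; both reaction energies are taken between the separate, relaxed molecules of the two sides, the reactant side's energy being taken off the product side's. The electronic reaction energy of this step, 13.3 kcal/mol, becomes 11.2 kcal/mol with zero-point energy: the correction amounts to -2.1 kcal/mol. The correction is a change in zero-point energy, the energy that every vibration keeps even at absolute zero: one molecule ends as two, so some vibrations have turned into free motion, and the product side holds less zero-point energy. For the 8,144 computed steps of whatever class in which one molecule becomes two, the largest with 24 non-hydrogen atoms, the middle one of the corrections is -3.8 kcal/mol; four in five stay between -5.0 kcal/mol and -2.4 kcal/mol; without a class to go by, the estimate is the electronic reaction energy less 3.8 kcal/mol, give or take 1.4 kcal/mol. Narrowed to this class (83 counted steps) the median correction is -2.5 kcal/mol and four in five fall between -2.8 kcal/mol and -2.0 kcal/mol; this step's own correction lies inside that range. The class's rule gives a further step's reaction energy with zero-point energy as its electronic reaction energy less 2.5 kcal/mol, give or take 0.5 kcal/mol (how far that range reaches from its median); the two margins come from how far the corrections scatter; the error of the level itself is in neither. For this step the coarser estimate is 9.5 kcal/mol, the computed value 11.2 kcal/mol: 1.7 kcal/mol away, outside the coarser rule's margin of 1.4 kcal/mol. With the class's median instead, 13.3 kcal/mol less 2.5 kcal/mol makes 10.8 kcal/mol, 0.4 kcal/mol away from the computed 11.2 kcal/mol, inside the class's margin of 0.5 kcal/mol; the nearer estimate is the class's.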